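Which groups sit on or next to the reacting atoms in `C[C:11]1=[CH:7][C@@H:8]2[CH2:9][CH2:3][C@H:5]1[C:1](C)=[C:10]2C#N>>C[c:11]1[cH:5][c:1](C)[c:10](C#N)[cH:8][cH:7]1.[CH2:3]=[CH2:9]`?

The step drawn here, read from left to right, is a retro-Diels-Alder loss of an alkene from a bicyclooctadiene to an arene.

C8 and C5 are the two bridgehead carbons of the reactant, each bearing one hydrogen. C9 and C3 are methylene carbons, bonded to each other in a two-carbon bridge between them. C8 has C10 as a neighbour, which carries the cyano group, and C7, which carries a hydrogen. C5 has C1 and C11 as neighbours, and each of these carries a methyl group.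

What are the molecules on the two sides? On the left stands one molecule, the bicyclooctadiene `C[C:11]1=[CH:7][C@@H:8]2[CH2:9][CH2:3][C@H:5]1[C:1](C)=[C:10]2C#N`, with its double bonds at C7-C11 and C1-C10. On the right stand two: the arene `C[c:11]1[cH:7][cH:8][c:10](C#N)[c:1](C)[cH:5]1`, with a six-membered ring, and ethene `C=C`. In the arene, C1 and C11 carry the methyl groups and C10 the cyano group.

Which bonds are gone, and what is new? C8-C9 breaks and C5-C3 breaks. C3-C9 rises to a double bond. C8-C7, C8-C10, C11-C5 and C5-C1 gain double-bond character. C7-C11 and C1-C10, drawn double on the left, are ring bonds of the arene on the right.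

By reaction energy is meant the difference between the separate, relaxed molecules of the two sides; the geometries come from B3LYP-D3(BJ)/def2-SVP and stay the same at both levels; the comparison is of electronic energies in the gas phase. For this step the calculation gives a reaction energy of 2.9 kcal/mol at M06-2X/def2-TZVP and of 6.0 kcal/mol at ωB97M-V/def2-TZVP: a shift of +3.1 kcal/mol. For this class (149 counted steps), the median shift is +3.3 kcal/mol, with eight of ten between +2.9 kcal/mol and +3.8 kcal/mol; among those counted, this step lies inside that span. Given a further step of the class, its reaction energy at M06-2X/def2-TZVP plus 3.3 kcal/mol stands for the one at ωB97M-V/def2-TZVP, allowing 0.5 kcal/mol, as far as that span reaches from the median; what the margin covers is the shift's spread among the counted steps, not the error of either level. On this step: 2.9 kcal/mol plus 3.3 kcal/mol gives 6.2 kcal/mol, against 6.0 kcal/mol at ωB97M-V/def2-TZVP, 0.2 kcal/mol away, inside the margin.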